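`C/[N:2]=[N+:3](\C)[N-:8]C.COC(=O)[CH:9]=[CH2:7]`

N2-C7 and N8-C9 are the new bonds in `C/[N:2]=[N+:3](\C)[N-:8]C.COC(=O)[CH:9]=[CH2:7]>>COC(=O)[C@@H:9]1[N:8](C)[N:3](C)[N:2](C)[CH2:7]1`, while N2-N3 drops to a single bond and C7-C9 drops to a single bond. No pair of atoms bonded on the left is parted on the right. As drawn, from left to right, this step is a 1,3-dipolar cycloaddition of an azimine to an alkene. The left side holds two molecules. The azimine `C/[N:2]=[N+:3](\C)[N-:8]C` is a chain of three nitrogen atoms, N2, N3 and N8, each carrying one methyl group. N2 is joined to N3 by a double bond, N3 bears the formal positive charge, and N8, bound to N3 by a single bond, bears the formal negative charge. The alkene `[CH2:7]=[CH:9]C(=O)OC` is a methyl ester: its terminal carbon C7 is a methylene end, and C9 carries one hydrogen and the methoxycarbonyl group. The right side is one neutral molecule, `COC(=O)[C@H:9]1[CH2:7][N:2](C)[N:3](C)[N:8]1C`, with a ring of five atoms, running C9, N8, N3, N2, C7 and back to C9. In this ring the formal charges of N3 and N8 are gone, and each of the three nitrogen atoms has three single bonds. C9 is a stereocentre, drawn with one definite configuration, and bears the ester group next to N8. Each reaction energy is taken between the separate, relaxed molecules of the two sides; the geometries come from B3LYP-D3(BJ)/def2-SVP and stay the same at both levels; the energies are electronic, in the gas phase. This step's reaction energy is -23.2 kcal/mol at B3LYP/def2-SVP and -31.5 kcal/mol at B3LYP-D3(BJ)/def2-SVP; the shift is -8.3 kcal/mol. Over 232 counted steps of this class, the shift has a median of -9.4 kcal/mol, eight of ten from -10.9 kcal/mol to -7.8 kcal/mol; among those counted, this step lies inside that span. As to a further step of the class, take 9.4 kcal/mol off the value at B3LYP/def2-SVP, and the result estimates its reaction energy at B3LYP-D3(BJ)/def2-SVP, usually to within 1.6 kcal/mol (how far the span above reaches from its median); the margin is on the shift between the two levels alone, not on how accurate either level is. On this step: -23.2 kcal/mol less 9.4 kcal/mol gives -32.6 kcal/mol; the value computed at B3LYP-D3(BJ)/def2-SVP is -31.5 kcal/mol; the difference, 1.1 kcal/mol, is inside the margin.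

How often such an estimate holds was counted on some computed cases of the class; for further cases it may hold less often.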